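I read the two molecules as drawn. In `CC(=O)[CH:1]=[N+:4]=[N-:9]`, C1 carries a carbonyl group and a hydrogen, and it is joined to N4. In `C/[CH:7]=[N:2]/c1ccc(F)cc1`, C7 carries a methyl group and a hydrogen, and N2 carries a fluorinated benzene ring. Here is the step: `CC(=O)[CH:1]=[N+:4]=[N-:9].C/[CH:7]=[N:2]/c1ccc(F)cc1>>CC(=O)[C@H:1]1[N:4]=[N:9][N:2](c2ccc(F)cc2)[C@H:7]1C`.

As drawn, from left to right, this step is a 1,3-dipolar cycloaddition of a diazo compound to an imine.

I count the changes. C1-C7 forms. N9-N2 forms. C7-N2 drops to a single bond. C1-N4 drops to a single bond. The product holds a five-membered ring of C1, N4, N9, N2 and C7. At the saddle point the reacting atoms form a ring of five atoms.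

I have this saddle point, and the minima on both sides, as optimised at B3LYP-D3(BJ)/def2-SVP in the gas phase. Every other level is a single point on those structures. How high is the barrier at each level? Which way does each level shift it, and by how much? What becomes of the reaction energy?

Energies are given in electronic energy at B3LYP-D3(BJ)/def2-SVP in the gas phase and a barrier is counted from the separated molecules, unless something else is named.

I take the shifts now. I keep the basis set and change the level.
From B3LYP-D3(BJ)/def2-SVP to B3LYP/def2-SVP//B3LYP-D3(BJ)/def2-SVP the barrier, counted from the separated molecules, rises by 9.2 kcal/mol; both barriers are in electronic energy in the gas phase.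
Now I go back to the dispersion-corrected functional and change the basis set.
From B3LYP-D3(BJ)/def2-SVP to B3LYP-D3(BJ)/6-31G(d)//B3LYP-D3(BJ)/def2-SVP the barrier, counted from the separated molecules, falls by 1.4 kcal/mol; both barriers are in electronic energy in the gas phase.
I stay with that functional and change the basis set again.
From B3LYP-D3(BJ)/def2-SVP to B3LYP-D3(BJ)/def2-TZVP//B3LYP-D3(BJ)/def2-SVP the barrier, counted from the separated molecules, rises by 3.4 kcal/mol; both barriers are in electronic energy in the gas phase.
Next I take another functional, on the basis set of the geometry's own level.
From B3LYP-D3(BJ)/def2-SVP to ωB97X-D/def2-SVP//B3LYP-D3(BJ)/def2-SVP the barrier, counted from the separated molecules, rises by 1.9 kcal/mol; both barriers are in electronic energy in the gas phase.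
Last, I keep that functional and change the basis set.
From B3LYP-D3(BJ)/def2-SVP to ωB97X-D/def2-TZVP//B3LYP-D3(BJ)/def2-SVP the barrier, counted from the separated molecules, rises by 5.3 kcal/mol; both barriers are in electronic energy in the gas phase.

Now I want the barriers themselves, with the geometry's own level in front and the others in the same order.
The barrier in electronic energy above the separated molecules in the gas phase, always with the saddle point and the minima on both sides as optimised at B3LYP-D3(BJ)/def2-SVP, comes to 18.9 kcal/mol at B3LYP-D3(BJ)/def2-SVP, 28.1 kcal/mol at B3LYP/def2-SVP, 17.5 kcal/mol at B3LYP-D3(BJ)/6-31G(d), 22.3 kcal/mol at B3LYP-D3(BJ)/def2-TZVP, 20.8 kcal/mol at ωB97X-D/def2-SVP and 24.2 kcal/mol at ωB97X-D/def2-TZVP.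

The reaction energy comes next, level by level, in that order again. I begin with a reaction energy of -18.1 kcal/mol in electronic energy between the separate, relaxed molecules of the two sides at B3LYP-D3(BJ)/def2-SVP in the gas phase and then a reaction energy of -9.7 kcal/mol in electronic energy between the separate, relaxed molecules of the two sides at B3LYP/def2-SVP//B3LYP-D3(BJ)/def2-SVP in the gas phase. The following pair is a reaction energy of -17.9 kcal/mol in electronic energy between the separate, relaxed molecules of the two sides at B3LYP-D3(BJ)/6-31G(d)//B3LYP-D3(BJ)/def2-SVP in the gas phase and a reaction energy of -10.3 kcal/mol in electronic energy between the separate, relaxed molecules of the two sides at B3LYP-D3(BJ)/def2-TZVP//B3LYP-D3(BJ)/def2-SVP in the gas phase. The closing pair is a reaction energy of -25.6 kcal/mol in electronic energy between the separate, relaxed molecules of the two sides at ωB97X-D/def2-SVP//B3LYP-D3(BJ)/def2-SVP in the gas phase and a reaction energy of -18.1 kcal/mol in electronic energy between the separate, relaxed molecules of the two sides at ωB97X-D/def2-TZVP//B3LYP-D3(BJ)/def2-SVP in the gas phase.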